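`c1c(OC)cccc1CS[CH:5][c:2]1ccccc1.O=S([CH:1]=[CH2:7])(c1ccccc1)=O`

The forecaster thought first of the radical centre at C5 in `c1c(OC)cccc1CS[CH:5][c:2]1ccccc1.O=S([CH:1]=[CH2:7])(c1ccccc1)=O>>c1(CS[C@H:5]([CH2:7][CH:1]S(=O)(c2ccccc2)=O)[c:2]2ccccc2)cc(ccc1)OC`. What happens here is an attack of a carbon radical on an alkene that bears an acceptor group.

How high should the barrier be? The forecaster reasoned that the radical was delocalized into the phenyl ring on C2 and into the sulfur lone pair. It reasoned that part of this delocalization would be lost on addition, and that the barrier should then exceed that of a simple alkyl radical. The forecaster expected a second effect to work the other way; it pictured an electron-rich radical meeting an alkene made electron-poor by the sulfonyl group. The forecaster concluded that polar charge transfer from the radical to the alkene should lower the transition state. It reasoned too that C5 must begin to pyramidalize and give up some conjugation with the ring. The forecaster assumed that attraction between the aromatic rings and the sulfonyl group would hold the partners together. It judged that part of this attraction would be lost at the transition state, which would raise the barrier slightly.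

How long should the forming bond be at the saddle point? The forecaster reasoned that a stabilized radical should form this bond later than a reactive alkyl radical would. It expected polar assistance to pull the other way and keep the transition state from becoming very tight.

What kind of calculation answers these questions? Values are gas-phase electronic energy, measured from the complex of both partners. Both energies and geometries are those of OrbMol v2 (a neural network potential).

What changes at the alkene? In the phenyl vinyl sulfone `[CH2:7]=[CH:1]S(=O)(=O)c1ccccc1`, C1 and C7 are joined by a double bond, and C1 carries the sulfonyl group. In the product C7-C1 becomes single, and C1 bears the unpaired electron. The calculation finds C7-C1 measuring 1.32 Å at the reactant end of the path, C7-C1 at 1.37 Å in the transition state and C7-C1 at 1.48 Å at the path's end.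

What happens next to the radical centre? In the substrate `c1c[c:2](ccc1)[CH:5]SCc1cc(ccc1)OC`, C5 carries the sulfur atom and, through C2, the phenyl ring. C5-C2 is drawn as a single bond on both sides of the reaction. Computed values for it are C5-C2 at 1.42 Å in the path's first minimum, C5-C2 at 1.46 Å at the saddle point and C5-C2 at 1.51 Å at the path's product end.

Where do the two sides lie in energy? The balance of the step comes to a -4.8 kcal/mol reaction energy from the first minimum to the last.

How high does the transition state stand? The step faces a 14.3 kcal/mol barrier, and the blind forecast of 11.0 kcal/mol for the barrier lay 3.3 kcal/mol too low. The start is one located arrangement of the partners, in one conformer, which need not be the lowest.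

How long is the new bond? C5-C7 forms between the radical centre and the methylene carbon of the sulfone. The product shows C5-C7 measuring 1.54 Å at the product end, and the transition state shows C5-C7 at 2.11 Å at the saddle point. The forecast of 2.28 Å for C5-C7 proved 0.17 Å too long. The potential imitates ωB97M-V/def2-TZVPD.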